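Notes to self, starting at the reactant end of the path, with the step as drawn: `C[C:8]1=[C:3](C2CCC2)[C@H:5]2CC[C@@H:2]1[C:6]2=[O:7]>>C[C:8]1=[CH:2]CC[CH:5]=[C:3]1C1CCC1.[C-:6]#[O+:7]`

As drawn, from left to right, this step is a cheletropic loss of carbon monoxide from a cyclic ketone to a diene.

The reactant is bicyclic, with C5 and C2 as its two bridgeheads, each carrying one hydrogen. Three bridges link them: C3 and C8, joined by the double bond; two methylene carbons; and C6 alone, the carbonyl carbon with O7 on it. C3 bears the cyclobutyl group and C8 the methyl group.

Reading across the arrow, two bonds break, C5-C6 and C2-C6, and both belong to C6. C6 and O7 leave as one small molecule, with C6-O7 rising from a double to a triple bond. On the remaining carbons, C3-C8 drops to a single bond, while C5-C3 and C8-C2 each rise to a double bond. The product keeps a six-membered ring with two double bonds, and the cyclobutyl group stays as it was drawn. So the questions here concern those two bonds to the carbonyl carbon: how they go, and what it costs.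

The conventions for the numbers come next. The setting, unless another is named: electronic energy, B3LYP-D3(BJ)/def2-SVP, the gas phase, with a barrier measured from the minimum at the reactant end of the path. Bond orders are Wiberg bond orders in the IAO basis.

In the calculation the atoms to watch are C5, C2 and C6: 1% of the way along the stretch of the path in which the bonds change, the electronic energy at B3LYP-D3(BJ)/def2-SVP in the gas phase lies 10.6 kcal/mol above the minimum at the reactant end of the path; C5-C6 measures 1.61 Å (bond order 0.87), C2-C6 measures 1.63 Å (0.86).

How high does the climb go? The calculation gives a barrier that comes to 36.7 kcal/mol in electronic energy above the minimum at the reactant end of the path at B3LYP-D3(BJ)/def2-SVP in the gas phase. Beside it stands a barrier that comes to 40.4 kcal/mol in electronic energy above the minimum at the reactant end of the path at ωB97M-V/def2-TZVP//B3LYP-D3(BJ)/def2-SVP in the gas phase.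

Where does the transition state lie? The transition state lies at 48% of the stretch of the path in which the bonds change.

How far have the bond changes come by then? Judged by how far the bond changes have come at the transition state, 56% on average (under 40% early, over 60% late), the transition state is central; the per cent of the stretch says where it lies on the way, which is another measure.

Do C5-C6 and C2-C6 change together or one after the other? Along the path C2-C6 and C5-C6 change together.

And at the transition state itself, where do the two bonds stand? At the transition state, C2-C6 and C5-C6 are about equally far along.

At what point does each bond reach the middle of its change? C2-C6 has made half of its change by 42% of the stretch of the path in which the bonds change, and C5-C6 has made half of its change by 44% of that stretch.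

The path has a single stage.

Now C6 and its two bridgehead neighbours once more: 98% of the way along the stretch of the path in which the bonds change, the electronic energy at B3LYP-D3(BJ)/def2-SVP in the gas phase lies 20.3 kcal/mol above the minimum at the reactant end of the path; C5-C6 measures 2.63 Å (bond order 0.05), C2-C6 measures 2.65 Å (0.05).

At 98% of that stretch the path is not yet at its end: the energy there lies 10.8 kcal/mol above the minimum at the product end of the path.

The computed step carries a reaction energy of 9.5 kcal/mol in electronic energy between the minima at the two ends of the path at B3LYP-D3(BJ)/def2-SVP in the gas phase.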